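Which bonds do you have to make, and which do you have to break, between which labelled atoms? Read them off the drawing: `CCC(=O)[C:7]#[N+:4][S-:9].CS[CH:3]=[CH2:6]>>CCC(=O)[C:7]1=[N:4][S:9][C@H:3](SC)[CH2:6]1`. The step drawn here, read from left to right, is a 1,3-dipolar cycloaddition of a nitrile sulfide to an alkene. What is new on the product side? Two bonds form, C7-C6 and S9-C3. And what is gone? No pair of bonded atoms comes apart here: C7-N4, drawn triple on the left, is drawn double on the right, and C6-C3 drops to a single bond. Now meet the molecules. On the left you have `CCC(=O)[C:7]#[N+:4][S-:9]`: C7 carries a propanoyl group, N4 bears the formal plus charge, and S9, at the end of the chain, bears the formal minus charge. Its partner is `[CH2:6]=[CH:3]SC`, methyl vinyl sulfide: C3 holds one hydrogen and a methylthio group, and C6 is a methylene end. On the right stands a single molecule, `CCC(=O)[C:7]1=[N:4][S:9][C@H:3](SC)[CH2:6]1`, with a ring of five atoms and no formal charges. Is C3 a stereocentre now? Yes: it carries S9, C6, the methylthio group and one hydrogen, and the drawing fixes its configuration. Reaction energies are differences between the separate, relaxed molecules of the two sides; both levels are run on one set of geometries, from B3LYP-D3(BJ)/def2-SVP; all energies are electronic energies in the gas phase. From B3LYP-D3(BJ)/def2-SVP to ωB97M-V/def2-TZVP this step's reaction energy goes from -51.8 kcal/mol to -59.4 kcal/mol: the reaction energy shifts by -7.6 kcal/mol. For this class (792 counted steps), the median shift is -7.6 kcal/mol and eight of ten fall between -9.4 kcal/mol and -6.3 kcal/mol; among those counted, this step lies inside that span. On a further step of the class, the reaction energy at ωB97M-V/def2-TZVP is estimated as the one at B3LYP-D3(BJ)/def2-SVP less 7.6 kcal/mol; the margin is 1.8 kcal/mol, that span's farthest reach from its median; what the margin covers is the shift's spread among the counted steps, not the error of either level. On this step -51.8 kcal/mol less 7.6 kcal/mol gives -59.4 kcal/mol, which is the value computed at ωB97M-V/def2-TZVP to the tenth.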